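Groups first, read straight off the drawing: an acetyl group sits on the carbon end of the nitrile oxide, and a methylthio group and a methyl group sit on the two alkene carbons: `CC(=O)[C:8]#[N+:6][O-:7].CS/[CH:5]=[CH:2]/C>>CS[C@H:5]1[C:8](C(C)=O)=[N:6][O:7][C@@H:2]1C`.

As drawn, from left to right, this step is a 1,3-dipolar cycloaddition of a nitrile oxide to an alkene.

Take the nitrile oxide `CC(=O)[C:8]#[N+:6][O-:7]` on its own. Its reacting unit is a chain of three atoms, C8, N6 and O7. C8 is triply bonded to N6, N6 carries the formal plus charge, and O7, the terminal oxygen, carries the formal minus charge. C8 has one further neighbour, the carbonyl carbon of the acetyl group, and none of the bonds inside that group changes.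

The partner `C/[CH:2]=[CH:5]/SC` is a thioether with a double bond between C5 and C2. C5 bears the sulfur of the methylthio group and one hydrogen; C2 bears a methyl group and one hydrogen. These two substituents are drawn trans across the double bond. The two alkene carbons carry different groups, so the drawing has to say which end meets which: C8 meets C5, the carbon with sulfur, and O7 meets C2, the carbon with the methyl group.

Two new single bonds form, C8-C5 and O7-C2. In the same step C8-N6 drops to a double bond and C5-C2 drops to a single bond. At the saddle point the reacting atoms C8, N6, O7, C2 and C5 form a ring of five atoms.

The product `CS[C@H:5]1[C:8](C(C)=O)=[N:6][O:7][C@@H:2]1C` is a neutral five-membered ring with its nitrogen and oxygen side by side. The formal charges on N6 and O7 are gone, and C5 and C2 are now stereocentres.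

Counted from the separated molecules; in this class two molecules meet at the saddle point; all at B3LYP-D3(BJ)/def2-SVP, geometries and harmonic frequencies too, as ideal gases at 298.15 K and 1 atm each. From electronic to Gibbs free energy a barrier adds three changes: zero-point energy, thermal enthalpy, and entropy times minus the temperature. A correction of +13.6 kcal/mol leads from 8.7 kcal/mol in electronic energy to 22.3 kcal/mol in free energy. By itself the entropy term is +13.3 kcal/mol: two molecules that moved freely are one unit at the saddle point, and that motion is now vibration. 1,460 reactions of the class are counted: their median correction is +13.2 kcal/mol, and four of five run from +11.6 kcal/mol to +14.5 kcal/mol; here it lies inside that range. Among these reactions a correction of +13.2 kcal/mol brought the electronic barrier to the one in free energy, within a margin of 1.6 kcal/mol, in at least four cases in five. Here: 8.7 kcal/mol plus 13.2 kcal/mol makes 21.9 kcal/mol, against 22.3 kcal/mol computed: 0.4 kcal/mol apart, inside the margin.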